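In `COC(=O)[C:8]#[N+:3][N-:9]C.N#C/[CH:6]=[CH:2]\C#N>>COC(=O)[C:8]1=[N:3][N:9](C)[C@@H:2](C#N)[C@H:6]1C#N`, the ester group sits on C8 and a methyl group sits on N9. N3, between them, carries no substituent at all. C8, N3 and N9 make a chain of three atoms, with a triple bond between C8 and N3 and a single bond between N3 and N9. As drawn, N3 bears a formal plus charge and N9 a formal minus charge.

What does the other partner bring? In `N#C/[CH:6]=[CH:2]\C#N`, C6 and C2 are joined by a double bond, and each bears one cyano group and one hydrogen. Each of the three carbons that react therefore carries a group with a multiple bond of its own: the ester group on C8, a cyano group on C6 and another on C2.

Which atoms become joined? The two ends of the chain, C8 and N9, each take one carbon of the double bond. C6 and C2 are alike as drawn, so the labels alone separate the two ways of pairing them. In `COC(=O)[C:8]1=[N:3][N:9](C)[C@@H:2](C#N)[C@H:6]1C#N`, C8-C6 is a new bond, and N9-C2 is a new bond as well.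

What becomes of the multiple bonds? C6-C2 drops to a single bond. C8-N3 drops to a double bond, and that double bond still carries the ester group at its carbon end.

What does the product look like? It is a ring of five atoms, C8, N3, N9, C2 and C6, with no formal charges left. The methyl group stays on N9, and C2 and C6 are now stereocentres, each keeping its cyano group. At the saddle point the reacting atoms form a ring of five atoms.

How high is the barrier to that saddle point?

Energies are electronic, at B3LYP-D3(BJ)/def2-SVP; the barrier is counted from the complex of the two partners; each number in a solvent rests on single points at the gas-phase geometries and is set against the gas phase; 0.5 kcal/mol or less counts as about the same.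

For this step the calculation gives a barrier of 4.2 kcal/mol in the gas phase.

In the conductor-like model acetonitrile lowers the barrier by 0.2 kcal/mol and toluene lowers it by 0.1 kcal/mol: both count as about the same as in the gas phase.

In SMD acetonitrile raises the barrier by 0.1 kcal/mol and toluene raises it by 0.4 kcal/mol: both count as about the same as in the gas phase.

Which of the two continuum models is used, the conductor-like one or SMD, moves the barrier by no more than 0.5 kcal/mol for either solvent.

The charges are IAO charges.

The labelled atoms are C8, N3 and N9 of the chain and C6 and C2 of the double bond, where C8-C6 and N9-C2 form, C8-N3 drops to a double bond and C6-C2 drops to a single bond.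

Signs aside, the labelled atoms bear 0.13 e less charge at the transition state than at the reactant end of the path.

In every 100 steps computed alike whose labelled atoms bear over 0.10 e less charge, signs aside, at the transition state, acetonitrile in the conductor-like model lowers the barrier in 31, raises it in 33 and leaves it about the same in 36: this step belongs to the 36 with about the same barrier; in SMD acetonitrile leaves this step's barrier about the same.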